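The forecaster could see the two drawn molecules, the bonds that change, the level and the medium; it could see no number of the calculation. The step as drawn is `[CH3:5][OH:7].CCOC[CH:4]=[O:8]>>[CH2:5]=[O:7].CCOC[CH2:4][OH:8]`. The step drawn here, read from left to right, is an uncatalysed transfer of two hydrogens from an alcohol to a carbonyl group. Partner A is `[CH3:5][OH:7]`, which bears C5, H7, H5 and O7, and partner B is `CCOC[CH:4]=[O:8]`, which bears C4 and O8. Read atom by atom, the drawing sends H5 from C5 to C4 and H7 from O7 to O8. H5-C5 and O7-H7 break, and H5-C4 and H7-O8 form. C5-O7 rises to a double bond, and C4-O8 drops to a single bond. The ethoxy group stands on the carbon next to C4, and none of its bonds changes.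

The forecaster pictured H5 moving as a hydride and H7 moving as a proton in one cyclic motion. It reasoned that a neutral transfer without metal or acid would be costly. The forecaster argued that the hydride would have to leave a carbon whose oxygen was losing its proton. It thought that C4 would have to rehybridise as O8 took up its proton. The forecaster judged that the ethoxymethyl substituent would make C4 a somewhat better hydride acceptor, but that the basic picture would stay the same. From that cost the forecaster inferred a definite value for the barrier. H5-C5 should be long and stretched at the saddle point. H7 should be shared more nearly symmetrically between O7 and O8. The forecaster inferred a length for each of these two bonds from that picture. It reasoned that formaldehyde would be a poorly stabilised product. The step should then be roughly thermoneutral or slightly uphill. The transition state should therefore sit near the middle of the path.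

Consider the carbon-hydrogen bond of partner A. The optimised structures have H5-C5 measuring 1.11 Å at the reactant end of the path and H5-C5 measuring 1.34 Å at the transition state. The forecast of 1.38 Å for H5-C5 came out 0.04 Å too long, which counts as a hit. The hydroxyl bond of the same partner comes next, and the calculation has O7-H7 measuring 0.97 Å at the reactant end of the path and O7-H7 measuring 1.21 Å at the transition state. The forecast of 1.20 Å for O7-H7 came out 0.01 Å too short, which counts as a hit. On the receiving side, the saddle point carries H5-C4 measuring 1.34 Å and H7-O8 measuring 1.18 Å. The path finishes with H5-C4 measuring 1.11 Å at the product end of the path and H7-O8 measuring 0.97 Å.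

How far each bond has come is a matter of bond orders, and charges are IAO charges and bond orders are Wiberg bond orders in the IAO basis, at B3LYP-D3(BJ)/def2-SVP. H5-C5 has covered 51% of the way to its product bond order at the transition state, and O7-H7 has covered 50% of the way to its product bond order. On the receiving side, H5-C4 has covered 49% of the way to its product bond order, and H7-O8 has covered 51% of the way to its product bond order. On average the four forming and breaking bonds stand at 50% of their change in bond order, with a synchronicity of 0.99 at the transition state. The blind forecast that the transition state would be central holds: the saddle point is central. H5-C4, H7-O8, H5-C5 and O7-H7 are about equally far along at the transition state, and the path has a single stage. Along the path H5-C5 and O7-H7 change together. Of the two carbon-oxygen bonds, the saddle point has C5-O7 with a bond order of 1.35 at the transition state and C4-O8 with a bond order of 1.31.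

Between the partners the saddle point shows a flow of charge: partner A has given up 0.21 e of charge at the transition state, and partner B has taken up 0.21 e of charge at the transition state. For the separated partners, the frontier orbitals give a comparison of their own: the gap from the HOMO of partner A to the LUMO of partner B at B3LYP-D3(BJ)/def2-SVP, 6.4 eV, is smaller than the gap from the HOMO of partner B to the LUMO of partner A at B3LYP-D3(BJ)/def2-SVP, 8.5 eV.

The energies enter now, and barriers are counted from the separated molecules; unless something else is named they are given in electronic energy, in the gas phase, at ωB97M-V/def2-TZVP//B3LYP-D3(BJ)/def2-SVP. The step as a whole carries a reaction energy of 1.3 kcal/mol in electronic energy between the separate, relaxed molecules of the two sides at ωB97M-V/def2-TZVP//B3LYP-D3(BJ)/def2-SVP in the gas phase. Distortion and interaction of the partners come next: the 49.0 kcal/mol of electronic energy to distort partner A, the 15.8 kcal/mol of electronic energy to distort partner B and the electronic interaction energy of -44.3 kcal/mol between them add up to the barrier of 20.5 kcal/mol in electronic energy above the separated molecules at B3LYP-D3(BJ)/def2-SVP in the gas phase. For a medium around the molecules, going from the gas phase to a conductor-like polarizable continuum model of acetonitrile at B3LYP-D3(BJ)/def2-SVP, in electronic energy, raises the barrier, counted from the separated molecules, by 2.1 kcal/mol. Across the levels, the barrier in electronic energy above the separated molecules in the gas phase, always with the saddle point and the minima on both sides as optimised at B3LYP-D3(BJ)/def2-SVP, comes to 20.5 kcal/mol at B3LYP-D3(BJ)/def2-SVP, 24.4 kcal/mol at B3LYP-D3(BJ)/6-31G(d), 28.9 kcal/mol at M06-2X/6-311+G(d,p), 18.4 kcal/mol at PBE0-D3(BJ)/def2-SVP and 30.1 kcal/mol at ωB97M-V/def2-TZVP. The blind forecast of 42.0 kcal/mol for the barrier in electronic energy above the separated molecules at ωB97M-V/def2-TZVP//B3LYP-D3(BJ)/def2-SVP in the gas phase came out 11.9 kcal/mol too high.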